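Of the two new ring bonds in this step, which one has come further by the time you reach the transition state?

Start with the drawing: `O=[C:8]=[C:5](Cl)Cl.C[C:7]#[C:9]C1OCCO1>>C[C:7]1=[C:9](C2OCCO2)[C:5](Cl)(Cl)[C:8]1=O`. As drawn, from left to right, this step is a [2+2] cycloaddition of a ketene with an alkyne to a cyclobutenone. Partner A is `O=[C:8]=[C:5](Cl)Cl`, which bears C5 and C8, and partner B is `C[C:7]#[C:9]C1OCCO1`, which bears C7 and C9.

Read the atoms off the structures. C8 is the carbonyl carbon of partner A, and C5 next to it bears both chlorines. In partner B, C7 bears the methyl group and C9 bears a five-membered ring with two oxygens, joined through the carbon between those oxygens. C5-C9 forms and C8-C7 forms. C5-C8 drops to a single bond, and C7-C9 goes from a triple bond to a double bond. The product holds a four-membered ring. That leaves you two questions: do the new bonds grow at one pace, and which way do electrons move between the partners?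

Take the electrons. Which pairing of frontier orbitals lies closer? The gap from the HOMO of partner B to the LUMO of partner A at B3LYP-D3(BJ)/def2-SVP, 4.4 eV, is smaller than the gap from the HOMO of partner A to the LUMO of partner B at B3LYP-D3(BJ)/def2-SVP, 7.4 eV. Now follow the charges, and note that by bond order is meant the Wiberg bond order in the IAO basis, by charge the IAO charge, at B3LYP-D3(BJ)/def2-SVP. Partner B shows -0.10 e on C9 at the reactant end of the path and 0.05 e on C9 at the transition state. Partner A shows 0.41 e on C8 at the reactant end of the path and 0.30 e on C8 at the transition state.

Now the geometry. The optimised structure has C5-C9 at 2.72 Å and C8-C7 at 1.74 Å. At the other end you find C5-C9 measuring 1.51 Å at the product end of the path and C8-C7 measuring 1.50 Å.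

How far has each new bond come? C5-C9 stands at 12% of its change in bond order at the transition state, and C8-C7 stands at 53% of its change in bond order. C8-C7 is further along than C5-C9 at the transition state. And the old bonds? The same structure has C5-C8 with a bond order of 1.41 at the transition state and C7-C9 with a bond order of 2.21.

Where does this point lie between reactant and product? On average the two forming bonds stand at 33% of their change in bond order, and this is an early transition state. What moves as the system crosses it? The saddle point has a single imaginary frequency of 179i cm-1, and C8-C7 makes up 96% of the stretching of the two forming bonds in the imaginary mode.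

How high is the climb? Here the level is ωB97X-D/def2-SVP//B3LYP-D3(BJ)/def2-SVP in the gas phase, energies are told in electronic energy and a barrier is measured from the complex of the two partners, save where something else is named. The calculation gives a barrier that comes to 16.6 kcal/mol in electronic energy above the complex of the two partners at ωB97X-D/def2-SVP//B3LYP-D3(BJ)/def2-SVP in the gas phase. Where does the step end? It closes with a reaction energy that comes to -59.7 kcal/mol in electronic energy between the minima at the two ends of the path at ωB97X-D/def2-SVP//B3LYP-D3(BJ)/def2-SVP in the gas phase.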